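A: Here is the step: `C([CH:8]=[CH2:6])c1[n+]([O-])c2c(cc(c(c2)C)C)[n+]([O-])c1C(=O)OC.C1([C:2]#[N+:7][O-:5])CCCCC1>>C(c1[n+](c2cc(c(cc2[n+]([O-])c1C(=O)OC)C)C)[O-])[C@@H:8]1[CH2:6][C:2](C2CCCCC2)=[N:7][O:5]1`. The forecaster's first thought was that the alkene would behave as a plain monosubstituted alkyl alkene. The forecaster had the structures, the bonds that change, the method and the questions, and no number.

B: What does the drawing itself show?

A: Read left to right, the step is a cycloaddition of a nitrile oxide to a terminal alkene. In the reactants, C6 is the terminal carbon of the alkene and C8 is its neighbour. C8 carries a methylene link to the ring with the ester group. C2 is the carbon of the nitrile oxide that bears the cyclohexyl ring, and O5 stands beyond N7. C6-C2 forms and C8-O5 forms. C6-C8 becomes a single bond, and C2-N7 drops from a triple to a double bond. The product carries a new five-membered ring.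

B: How did the forecaster get from that drawing to a barrier?

A: The forecaster reasoned that the methylene link would keep the alkene out of conjugation with the ring. It expected only a mild inductive pull from that ring. It judged that the cyclohexyl group would act as a mildly donating alkyl group adding little.

B: So what should the barrier resemble?

A: The forecaster concluded that it should resemble the barrier of a simple alkyl nitrile oxide adding to a terminal alkene. It expected dispersion attraction between the cyclohexyl group and the polar ring system to bring the saddle point down somewhat. Electrostatic contact of the dipole with the ester group and the oxygen-bearing nitrogens should do the same.

B: And the two new bonds?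

A: The forecaster pictured an early, moderately unequal saddle point. It expected C6-C2 to be the shorter of the two. It reasoned that the oxygen end would bond later and that C8 would be slightly harder to reach as the substituted carbon.

B: Now the calculation. What stands behind its numbers?

A: The origin of the energies and geometries is the neural network potential OrbMol v2. The potential stands in for ωB97M-V/def2-TZVPD. A small network taught on similar steps at the potential's target DFT level corrected geometries and energies alike. The scale is gas-phase electronic energy, from the isolated molecules.

B: How high is the climb?

A: The climb comes out as a barrier of 10.3 kcal/mol. The blind forecast of 11.0 kcal/mol for the barrier lay 0.7 kcal/mol too high. The path started from a single initial conformer.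

B: And the energy of the whole step?

A: This step carries a reaction energy of -50.1 kcal/mol between the separate, relaxed molecules of both sides.

B: How far have the bonds changed at the transition state?

A: The charges and the Wiberg bond orders are those of GFN2-xTB. The two new bonds show a bond order of 0.28 for C6-C2 at the saddle point and a bond order of 0.19 for C8-O5. The same structure has a bond order of 1.68 for C6-C8, a bond order of 2.11 for C2-N7 and a bond order of 1.35 for N7-O5.

B: Has charge moved between the reactants?

A: The substrate has given up electron density at the transition state, and the cyclohexyl nitrile oxide has taken up electron density at the transition state.

B: What do the new bonds look like in the product?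

A: The product shows C6-C2 at 1.51 Å at the product end and C8-O5 at 1.44 Å in the path's last minimum.

B: What are the distances at the saddle point?

A: The computed structure shows C6-C2 of length 2.15 Å in the transition state. The guess of 2.24 Å for C6-C2 proved 0.09 Å too long.

B: And the oxygen side?

A: Then comes C8-O5 at 2.29 Å in the transition state. The guess of 2.42 Å for C8-O5 turned out 0.13 Å too long.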